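In `CN1C[C:6](C)=[C:1](O)[N:5]=[CH:8]1>>CN1C[C:6]2(C)[CH:8]1[N:5]=[C:1]2O`, a methyl group and a ring methylene group sit on C6, a hydroxyl group sits on C1, and C8 bears one hydrogen and a ring nitrogen that carries a methyl group. The steps classed with this one are steps that start from one molecule, taken from a public data set and computed anew; they share one pattern of bonds with it: a carbon-carbon bond forms, a carbon-nitrogen single bond becomes a double bond, a carbon-carbon double bond becomes a single bond and a carbon-nitrogen double bond becomes a single bond. For the class it counts which bonds change and which of them share an atom, nothing else in the molecule; no member has more than 10 non-hydrogen atoms. The reactant is a single six-membered ring of four carbons and two nitrogens, with the carbon-carbon double bond C1-C6 and the carbon-nitrogen double bond C8-N5 linked through C1-N5. C6 and C8 are separated on one side by C1 and N5 and on the other by the methylene group and the methyl-bearing nitrogen. In the step, C6-C8 forms across the ring. C1-C6 drops to a single bond, C1-N5 rises to a double bond and C8-N5 drops to a single bond. The product is a bicycle of two four-membered rings that share the new bond; one ring holds the methylene group and the methyl-bearing nitrogen, the other holds the carbon-nitrogen double bond. C6 now has four carbon neighbours, C8 is bound to two nitrogens, C6 and one hydrogen, and C1 bears the hydroxyl group beside its double bond to N5. Both barriers count from the minimum at the reactant end of the path, at B3LYP-D3(BJ)/def2-SVP in the gas phase, with geometries and harmonic frequencies of that level; in this class one molecule passes through the saddle point. To the electronic barrier is added the change in zero-point energy, the energy that a molecule's vibrations keep even at absolute zero. This step's barrier goes from 66.1 kcal/mol in electronic energy to 64.3 kcal/mol with zero-point energy: by -1.8 kcal/mol. 190 of this class's steps give a median correction of -0.9 kcal/mol; their middle four fifths span -1.7 kcal/mol to -0.4 kcal/mol; the step told here lies under that range. On a further step of the class take 0.9 kcal/mol off the electronic barrier and keep a margin of 0.8 kcal/mol: that held in at least four of five counted steps. Here: 65.2 kcal/mol with the median correction, 64.3 kcal/mol by the calculation: 0.9 kcal/mol apart, outside the margin.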